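`c1cc[c:5]2[c:4](c1)[C@@H:7](c1ccncc1)[CH2:9]2`

Start with the two saturated carbons in this molecule. C7 bears one hydrogen and a six-membered nitrogen ring, joined through the ring carbon opposite the nitrogen. Its neighbour C9 is a methylene group with two hydrogens. Next to them stand C4 and C5, two neighbouring carbons of an all-carbon six-membered ring: C4 is bonded to C7, and C5 is bonded to C9. What does that give you? An all-carbon six-membered ring with a four-membered ring fused to one edge.

Now put both sides of the step next to each other: `c1cc[c:5]2[c:4](c1)[C@@H:7](c1ccncc1)[CH2:9]2>>c1cc[c:5](=[CH2:9])/[c:4](=[CH:7]/c2ccncc2)c1`. Does any atom leave or arrive? None does, and no hydrogen moves: C9 keeps two and C7 keeps one. Only the bonds between the carbons differ, and you can find each change by going through the two drawings atom by atom.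

Which bond breaks? C9-C7 breaks, the bond of the four-membered ring that lies opposite the edge shared with the six-membered ring. It is the one bond broken in this step, and no new bond forms. What becomes of the two carbons it joined? C9-C5 rises to a double bond, and C4-C7 rises to a double bond. And the shared edge? C4-C5 drops to a single bond. On the right, the all-carbon six-membered ring is still closed: two neighbouring ring carbons each carry an exocyclic double bond, and the other four ring carbons hold two double bonds. C7 is a stereocentre on the left and none on the right, where it stands in a double bond and carries the nitrogen ring. That nitrogen ring is the same on both sides.

What does this ring opening cost?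

No structure was relaxed in a solvent: each number there rests on single points at the gas-phase geometries and is set against the gas phase; energies are electronic, at B3LYP-D3(BJ)/def2-SVP, the barrier counted from the minimum at the reactant end of the path; 0.5 kcal/mol or less counts as about the same. The saddle point in question connects `c1cc[c:4]2[c:5](c1)[CH2:9][C@@H:7]2c1ccncc1` with `[CH2:9]=[c:5]1cccc/[c:4]1=[CH:7]\c1ccncc1`. The calculation finds a barrier of 33.3 kcal/mol in the gas phase. With the conductor-like model, acetonitrile lowers the barrier by 0.1 kcal/mol; toluene lowers it by 0.1 kcal/mol: both count as about the same as in the gas phase. With SMD, acetonitrile raises the barrier by 0.6 kcal/mol; toluene raises it by 0.7 kcal/mol. The two continuum models part most for toluene: SMD gives a barrier 0.8 kcal/mol higher than the conductor-like model. By charge is meant the IAO charge. The labelled atoms are the ring-fusion carbons C4 and C5, the carbon C7 that carries the nitrogen ring and the methylene carbon C9; at them C9-C7 breaks, C9-C5 rises to a double bond, C4-C7 rises to a double bond, and C4-C5 drops to a single bond. Signs aside, the labelled atoms bear about as much charge at the transition state as at the reactant end of the path. In every 100 steps computed alike whose labelled atoms bear about as much charge, signs aside, at the transition state, acetonitrile in the conductor-like model lowers the barrier in 51, raises it in 16 and leaves it about the same in 33: this step belongs to the 33 with about the same barrier; in SMD acetonitrile raises this step's barrier.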